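`[N-:5]=[N+:8]=[O:2].CC[C:7](C(=O)OC)=[CH2:4]`

Before any figure is quoted, ask what has to happen. Two bonds form: O2-C7 closes and N5-C4 closes. They join `[N-:5]=[N+:8]=[O:2]` to `CC[C:7](C(=O)OC)=[CH2:4]`, and the drawn product `CC[C@:7]1(C(=O)OC)[O:2][N:8]=[N:5][CH2:4]1` holds a five-membered ring. Within the alkene partner, C7-C4 drops to a single bond, and within the nitrous oxide, so does N8-O2. C7 carries the ethyl group and the ester group; C4 is a plain methylene end. At the saddle point the reacting atoms form a ring of five atoms, with the ester carbonyl group s-cis to the reacting C7-C4 double bond.

How high is the climb to that saddle point? And high in which sense, counted from where? A convention has to be fixed before a figure means anything: barriers are counted from the separated molecules; unless something else is named they are given in electronic energy, in the gas phase, at ωB97M-V/def2-TZVP//B3LYP-D3(BJ)/def2-SVP. In that convention the calculation finds a 27.9 kcal/mol barrier in electronic energy above the separated molecules at ωB97M-V/def2-TZVP//B3LYP-D3(BJ)/def2-SVP in the gas phase.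

What does the vibrating molecule add to the bare electronic figure? With the zero-point term included, the same saddle point stands at a 28.7 kcal/mol barrier in electronic energy with zero-point energy above the separated molecules at ωB97M-V/def2-TZVP//B3LYP-D3(BJ)/def2-SVP in the gas phase. The next kind is the enthalpy. The enthalpy of activation is the difference in heat content between the transition state and the reactants, that is, the electronic difference with the zero-point and thermal corrections added. Here it comes out as a 28.0 kcal/mol barrier in enthalpy above the separated molecules at ωB97M-V/def2-TZVP//B3LYP-D3(BJ)/def2-SVP in the gas phase.

What happens on the way to free energy? As computed, going from electronic energy to free energy (harmonic, 1 atm) at B3LYP-D3(BJ)/def2-SVP in the gas phase raises the barrier, counted from the separated molecules, by 12.1 kcal/mol. The resulting value is a 39.9 kcal/mol barrier in free energy (harmonic, 1 atm) above the separated molecules at ωB97M-V/def2-TZVP//B3LYP-D3(BJ)/def2-SVP in the gas phase. Does the treatment of the low modes matter? Handled the other way, they lead to a 40.0 kcal/mol barrier in free energy (low modes after Grimme, 1 atm) above the separated molecules at ωB97M-V/def2-TZVP//B3LYP-D3(BJ)/def2-SVP in the gas phase. Which standard state is meant? Changing it alone yields a 38.0 kcal/mol barrier in free energy (harmonic, 1 M) above the separated molecules at ωB97M-V/def2-TZVP//B3LYP-D3(BJ)/def2-SVP in the gas phase, and with both changes the calculation returns a 38.1 kcal/mol barrier in free energy (low modes after Grimme, 1 M) above the separated molecules at ωB97M-V/def2-TZVP//B3LYP-D3(BJ)/def2-SVP in the gas phase.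

Now hold the kind of energy fixed and ask what the choice of level does. The geometries stay as they are: on the geometries optimised at B3LYP-D3(BJ)/def2-SVP, the saddle point's and those of the minima on both sides, the barrier in electronic energy above the separated molecules in the gas phase comes to 22.1 kcal/mol at B3LYP-D3(BJ)/def2-SVP, 25.4 kcal/mol at M06-2X/6-31G(d), 26.5 kcal/mol at ωB97X-D/def2-SVP, 30.4 kcal/mol at ωB97X-D/def2-TZVP and 27.9 kcal/mol at ωB97M-V/def2-TZVP. Referred to the level of the geometry itself, set against B3LYP-D3(BJ)/def2-SVP, M06-2X/6-31G(d)//B3LYP-D3(BJ)/def2-SVP raises the barrier, counted from the separated molecules, by 3.3 kcal/mol, both in electronic energy in the gas phase. Likewise, set against B3LYP-D3(BJ)/def2-SVP, ωB97X-D/def2-SVP//B3LYP-D3(BJ)/def2-SVP raises the barrier, counted from the separated molecules, by 4.4 kcal/mol, both in electronic energy in the gas phase. With the other basis, set against B3LYP-D3(BJ)/def2-SVP, ωB97X-D/def2-TZVP//B3LYP-D3(BJ)/def2-SVP raises the barrier, counted from the separated molecules, by 8.3 kcal/mol, both in electronic energy in the gas phase.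

The medium remains. What does a continuum around the molecules change? For toluene in the first model, going from the gas phase to a conductor-like polarizable continuum model of toluene at B3LYP-D3(BJ)/def2-SVP, in electronic energy, moves the barrier, counted from the separated molecules, by 0.2 kcal/mol, which counts as about the same. In the second model, going from the gas phase to the SMD (solvation model based on density) continuum model of toluene at B3LYP-D3(BJ)/def2-SVP, in electronic energy, moves the barrier, counted from the separated molecules, by 0.9 kcal/mol, which counts as about the same. For acetonitrile, going from the gas phase to a conductor-like polarizable continuum model of acetonitrile at B3LYP-D3(BJ)/def2-SVP, in electronic energy, moves the barrier, counted from the separated molecules, by 0.3 kcal/mol, which counts as about the same. Finally, going from the gas phase to the SMD (solvation model based on density) continuum model of acetonitrile at B3LYP-D3(BJ)/def2-SVP, in electronic energy, lowers the barrier, counted from the separated molecules, by 1.5 kcal/mol.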